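Which bonds change in the step `O=c1o[cH:3][cH:9][cH:5][cH:2]1.Fc1c(F)c(F)c([CH:1]=[CH2:7])c(F)c1F>>O=C1O[C@H:3]2[CH:9]=[CH:5][C@@H:2]1[CH2:7][C@H:1]2c1c(F)c(F)c(F)c(F)c1F`, and how high is its barrier? As drawn, from left to right, this step is a Diels-Alder reaction of a 2-pyrone with an alkene.

The pyrone as drawn is a six-membered ring of five carbons and one oxygen, with a carbonyl group on the carbon between the ring oxygen and C2. C3 is bonded to the ring oxygen and C2 to the carbonyl carbon, and C9 and C5 lie between them. Each of these four ring carbons carries one hydrogen and no other substituent. In the alkene, C1 carries one hydrogen and a pentafluorophenyl ring, with fluorine on each of its five free positions, while C7 is the methylene end with two hydrogens.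

Two bonds form. C2-C7 forms and joins the carbonyl side of the pyrone to the methylene end. C3-C1 forms and joins the oxygen side of the pyrone to the carbon bearing the fluorinated ring. Four other bonds change order. C2-C5 drops to a single bond, and C9-C3 drops to a single bond. C5-C9, the bond between the two inner carbons, rises to a double bond. C7-C1, the double bond of the alkene, drops to a single bond.

The product holds a new six-membered carbon ring, and the carbonyl carbon and the ring oxygen of the pyrone now form a two-atom bridge across it. C2 and C3 are the bridgeheads: C2 bears the carbonyl carbon and C3 the ring oxygen, and each keeps its hydrogen. C1 keeps its hydrogen and its pentafluorophenyl ring. As drawn, C1, C2 and C3 are stereocentres.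

The geometries come from B3LYP-D3(BJ)/def2-SVP; the barriers, electronic energies in the gas phase, count from the separated molecules. From B3LYP-D3(BJ)/def2-SVP to ωB97M-V/def2-TZVP this step's barrier goes from 15.5 kcal/mol to 20.3 kcal/mol: by +4.8 kcal/mol. Eight of ten of the 36 steps of its class computed alike show a move between +3.9 kcal/mol and +6.6 kcal/mol, with a median of +4.8 kcal/mol: this step lies inside that span. A next step of this class computed alike: its barrier at B3LYP-D3(BJ)/def2-SVP plus the class's median, give or take 1.8 kcal/mol, is what to expect at ωB97M-V/def2-TZVP: it held in eight of ten or more of these steps. On this step itself 15.5 kcal/mol with the median added gives 20.3 kcal/mol, 0.0 kcal/mol from the 20.3 kcal/mol at ωB97M-V/def2-TZVP: within that allowance; without the median added the miss is 4.8 kcal/mol; this step is itself among the 36 steps counted.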